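The bonds at stake in `C[C:7]1=[CH:1][C:3](=O)[C@H:6]1C1CCCC1>>C/[C:7]([CH:1]=[C:3]=O)=[CH:6]/C1CCCC1` are C3-C6, C3-C1, C7-C6 and C1-C7. C3-C6 breaks, C3-C1 rises to a double bond, C7-C6 rises to a double bond, and C1-C7 drops to a single bond; no pair of atoms that stands apart in the reactant comes to be joined. The reactant as drawn is a four-membered ring of carbon atoms with a carbonyl group. C3 keeps its oxygen, C7 keeps its methyl group and C6 keeps its cyclopentyl group, while the stereocentre drawn at C6 is gone in the product, where C6 is an alkene carbon. The step drawn here, read from left to right, is an electrocyclic ring opening of a cyclobutenone to a vinylketene.

What, then, is the barrier of this step? One saddle point can be quoted as several numbers, all correct, and the question needs sharpening: counted from which zero, at which level, in which medium? How far apart do the numbers lie when the geometries stay fixed and the method alone changes? And what happens when a continuum solvent enters?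

A convention comes first: barriers are counted from the reactant at its lowest located minimum; unless something else is named they are given in electronic energy, in the gas phase, at ωB97M-V/def2-TZVP//B3LYP-D3(BJ)/def2-SVP. With that settled, the ring opening faces a barrier in electronic energy above the reactant at its lowest located minimum at ωB97M-V/def2-TZVP//B3LYP-D3(BJ)/def2-SVP in the gas phase that comes to 32.4 kcal/mol.

Now the geometries stay fixed and the energy evaluation changes. The barrier in electronic energy above the reactant at its lowest located minimum in the gas phase, always with the saddle point and the minima on both sides as optimised at B3LYP-D3(BJ)/def2-SVP, comes to 29.9 kcal/mol at B3LYP-D3(BJ)/def2-SVP, 29.2 kcal/mol at B3LYP/6-31G(d), 29.8 kcal/mol at B3LYP-D3(BJ)/6-31G(d), 32.3 kcal/mol at M06-2X/6-311+G(d,p) and 32.4 kcal/mol at ωB97M-V/def2-TZVP. Each alternative can be held against the level that supplied the geometries. In the first comparison, in electronic energy in the gas phase, the change from B3LYP-D3(BJ)/def2-SVP to B3LYP/6-31G(d)//B3LYP-D3(BJ)/def2-SVP moves the barrier, counted from the reactant at its lowest located minimum, by 0.7 kcal/mol, which counts as about the same. In the next, in electronic energy in the gas phase, the change from B3LYP-D3(BJ)/def2-SVP to B3LYP-D3(BJ)/6-31G(d)//B3LYP-D3(BJ)/def2-SVP moves the barrier, counted from the reactant at its lowest located minimum, by 0.0 kcal/mol, which counts as about the same. In the third, in electronic energy in the gas phase, the change from B3LYP-D3(BJ)/def2-SVP to M06-2X/6-311+G(d,p)//B3LYP-D3(BJ)/def2-SVP raises the barrier, counted from the reactant at its lowest located minimum, by 2.4 kcal/mol.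

Last comes the medium. Two continuum models are applied to each of two solvents. Taking one solvent, going from the gas phase to a conductor-like polarizable continuum model of acetonitrile at B3LYP-D3(BJ)/def2-SVP, in electronic energy, raises the barrier, counted from the reactant at its lowest located minimum, by 1.6 kcal/mol. With the second model for that solvent, going from the gas phase to the SMD (solvation model based on density) continuum model of acetonitrile at B3LYP-D3(BJ)/def2-SVP, in electronic energy, raises the barrier, counted from the reactant at its lowest located minimum, by 1.6 kcal/mol. Turning to the other solvent, going from the gas phase to a conductor-like polarizable continuum model of toluene at B3LYP-D3(BJ)/def2-SVP, in electronic energy, moves the barrier, counted from the reactant at its lowest located minimum, by 0.8 kcal/mol, which counts as about the same. With its second model, going from the gas phase to the SMD (solvation model based on density) continuum model of toluene at B3LYP-D3(BJ)/def2-SVP, in electronic energy, moves the barrier, counted from the reactant at its lowest located minimum, by 0.9 kcal/mol, which counts as about the same.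

There remains the other end of the path, where C3 stands doubly bonded to both C1 and the oxygen. The opening has a reaction energy in electronic energy between the minima at the two ends of the path at B3LYP-D3(BJ)/def2-SVP in the gas phase that comes to -0.1 kcal/mol. The step shows a reaction energy in electronic energy between the minima at the two ends of the path at ωB97M-V/def2-TZVP//B3LYP-D3(BJ)/def2-SVP in the gas phase that comes to 1.6 kcal/mol.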